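The bonds to be made and broken carry the labels of the reaction `C[C:4](C)([C:8](N)=O)[NH:3][CH3:6]>>C[C-:4](C)[NH+:3]=[CH2:6].N[CH:8]=O`: C8-H6 has to form, while C4-C8 and C6-H6 have to break. Steps of two public data sets, computed anew, with the same pattern of forming, breaking and order-changing bonds between the same elements make up its class. The reactant `[CH3:6][NH:3][C:4](C)(C)[C:8](N)=O` is one open-chain molecule, an amino amide. Its C4 is a quaternary carbon that bears two methyl groups, the amine nitrogen N3 and the amide carbon C8. The nitrogen N3 bears one hydrogen, C4 and the methyl carbon C6. The carbon C6 bears three hydrogens, and H6 is one of them. The amide carbon C8 bears C4, a carbonyl oxygen and an unsubstituted amino group. The four heavy atoms C6, N3, C4 and C8 thus form a chain, with H6 on one end of it and the receiving carbon at the other end. The step moves H6 from C6 to C8 and cuts the chain between C4 and C8, so one molecule gives two. No bond to the two methyl groups, to the carbonyl oxygen or to the amino group changes, and the hydrogen on N3 stays in place. One product is formamide, `N[CH:8]=O`, in which C8 bears the former H6 where C4 stood. The other is `[CH2:6]=[NH+:3][C-:4](C)C`, an azomethine ylide, neutral overall. In it N3 carries a formal positive charge and a double bond to C6, now a methylene end with two hydrogens, and C4 carries a formal negative charge and has three bonded neighbours: N3 and its two methyl groups.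
Counted from the minimum at the reactant end of the path: electronic energies, gas phase, geometries from B3LYP-D3(BJ)/def2-SVP throughout. From B3LYP/def2-SVP to B3LYP-D3(BJ)/def2-SVP this step's barrier goes from 62.8 kcal/mol to 62.2 kcal/mol: by -0.6 kcal/mol. Over 79 steps of the class, computed alike, that change has a median of -0.2 kcal/mol; its middle eight tenths run from -0.6 kcal/mol to +0.7 kcal/mol: this step lies at the lower edge of that span. Between B3LYP/def2-SVP and B3LYP-D3(BJ)/def2-SVP the class's median move is small, -0.2 kcal/mol: on a next step of this class computed alike it is the allowance that counts: 0.9 kcal/mol around the barrier at B3LYP/def2-SVP with the median added, as in eight of ten or more of these steps. For this step the sum is 62.6 kcal/mol and the barrier at B3LYP-D3(BJ)/def2-SVP 62.2 kcal/mol: 0.4 kcal/mol apart, within the allowance; with nothing added the two barriers lie 0.6 kcal/mol apart; this step is itself among the 79 steps counted. B3LYP-D3(BJ)/def2-SVP puts this step's barrier too low: on the same geometries ωB97M-V/def2-TZVP gives 69.8 kcal/mol.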